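`F/[CH:8]=[CH:1]/[CH:3]=[CH2:4].Clc1ccccc1[CH:5]=[O:7]`

The question is what exchanging the group on the aldehyde carbon C5 does to this cycloaddition, with a 2-chlorophenyl group in one member and a (trimethylsilyl)methyl group in the other. The 2-chlorophenyl member is drawn as `F/[CH:8]=[CH:1]/[CH:3]=[CH2:4].Clc1ccccc1[CH:5]=[O:7]>>F[C@H:8]1[CH:1]=[CH:3][CH2:4][C@H:5](c2ccccc2Cl)[O:7]1`, and the (trimethylsilyl)methyl member takes the aldehyde `C[Si](C)(C)C[CH:5]=[O:7]` in place of `[O:7]=[CH:5]c1ccccc1Cl`. The diene `[CH2:4]=[CH:3]/[CH:1]=[CH:8]/F` carries fluorine on its end carbon C8 and has a methylene end at C4. The aldehyde carbon C5 bears the varied group directly, on an atom that gains a bond. The bonds C4-C5 and C8-O7 form, C3-C1 rises to a double bond, and C1-C8, C3-C4 and C5-O7 drop to single bonds. In both members the reacting atoms of the exo transition state form a ring of six atoms.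

From the structures, the silicon of the (trimethylsilyl)methyl group would be expected to push electron density through the intervening carbon into the carbonyl. The forecaster reasoned that this would make C5 a poorer electrophile. The forecaster expected the 2-chlorophenyl ring to conjugate with the carbonyl and its chlorine to pull density inductively. It reasoned that this aldehyde would be the better acceptor. The forecaster concluded that the 2-chlorophenyl aldehyde would have the lower barrier and guessed the size of the gap as well.

The setting, unless another is named: electronic energy, ωB97M-V/def2-TZVP//B3LYP-D3(BJ)/def2-SVP, the gas phase, with a barrier measured from the separated molecules. The blind forecast that the 2-chlorophenyl member would have the lower barrier holds: the barrier in electronic energy above the separated molecules at ωB97M-V/def2-TZVP//B3LYP-D3(BJ)/def2-SVP in the gas phase for the 2-chlorophenyl member, 21.8 kcal/mol, is lower than that for the (trimethylsilyl)methyl member, 25.9 kcal/mol. As to the size of the difference, the blind forecast of 2.0 kcal/mol for the gap by which the 2-chlorophenyl member would lie below the other, both barriers taken in electronic energy above the separated molecules at ωB97M-V/def2-TZVP//B3LYP-D3(BJ)/def2-SVP in the gas phase, came out 2.1 kcal/mol too small. From one member to the other, the barrier in electronic energy above the separated molecules at ωB97M-V/def2-TZVP//B3LYP-D3(BJ)/def2-SVP in the gas phase of the (trimethylsilyl)methyl member lies 4.1 kcal/mol above that of the 2-chlorophenyl member.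

Each transition state comes next. The varied group stands on C5. The bonds to ask about are C4-C5 and C8-O7. By bond order is meant the Wiberg bond order in the IAO basis, by charge the IAO charge, at B3LYP-D3(BJ)/def2-SVP. The two members are about the same in the share of its change in bond order that C4-C5 has made, the share of its change in bond order that C8-O7 has made, the charge on C4 and the charge on C8, all at the transition state. Along the path, the transition state is early in both members. A difference sits on the carbon that carries the group: the charge on C5 at the transition state of the (trimethylsilyl)methyl member, 0.17 e, is more positive than that at the transition state of the 2-chlorophenyl member, 0.14 e. For the carbonyl oxygen, the optimised structures show O7 with a charge of -0.45 e at the transition state of the 2-chlorophenyl member and O7 with a charge of -0.47 e at the transition state of the (trimethylsilyl)methyl member.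

The products are `F[C@H:8]1[CH:1]=[CH:3][CH2:4][C@H:5](c2ccccc2Cl)[O:7]1` and `C[Si](C)(C)C[C@H:5]1[CH2:4][CH:3]=[CH:1][C@H:8](F)[O:7]1`, each a ring of six atoms that holds O7. For the whole step, the reaction energy in electronic energy between the separate, relaxed molecules of the two sides at ωB97M-V/def2-TZVP//B3LYP-D3(BJ)/def2-SVP in the gas phase for the 2-chlorophenyl member, -35.4 kcal/mol, and that for the (trimethylsilyl)methyl member, -34.4 kcal/mol, are about the same. Finally, the barrier in electronic energy above the separated molecules at B3LYP-D3(BJ)/def2-SVP in the gas phase for the 2-chlorophenyl member, 16.6 kcal/mol, is lower than that for the (trimethylsilyl)methyl member, 20.3 kcal/mol.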